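In the reactant `CC(=O)O[C@@H]1C(C)(C)[C@@H:2]2[CH:4]=[N:5][C@H:1]1[N:6]=[N:3]2`, C1 carries one hydrogen and is joined to a ring carbon that bears an acetoxy group and one hydrogen. C2 also carries one hydrogen and is joined to the neighbouring ring carbon, which bears two methyl groups. These two carbons form one link between C1 and C2. A second link runs through C4 and N5, where C4 carries a hydrogen and is double-bonded to N5, and N5 is bonded to C1. The third link consists of the two nitrogen atoms N3 and N6, which are double-bonded to each other, with N3 on C2 and N6 on C1.

In the reaction, C2-N3 and N6-C1 break, and no bond forms between atoms that were apart. The two nitrogen atoms leave as `[N:3]#[N:6]`, in which N3-N6 rises to a triple bond. The other product, `CC(=O)O[C@@H]1C(C)(C)[CH:2]=[CH:4][N:5]=[CH:1]1`, has a six-membered ring with one nitrogen atom in it. In that ring, C2-C4 rises to a double bond, C1-N5 rises to a double bond and N5-C4 drops to a single bond. C1 and C2 each keep their hydrogen.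

Of this reaction's class 49 reactions are computed by us and summarised on a card (the numbers of one class's reactions, counted together); each is, as drawn, a retro-Diels-Alder loss of dinitrogen from the bridged adduct of an azine and an alkene or allene; without exception they start from the adduct of 3-methyl-1,2,4,5-tetrazine, pyridazine or a 1,2,4-triazine, and a monosubstituted alkene, an (E)-1,2-disubstituted alkene, a 1,1-disubstituted or trisubstituted alkene, or a cyclopropene; in all they have 14 to 17 non-hydrogen atoms. All energies here are electronic, at ωB97M-V/def2-TZVP//B3LYP-D3(BJ)/def2-SVP in the gas phase, and a barrier is measured from the minimum at the reactant end of the path. The barriers on the card centre on a median of 11.2 kcal/mol and, for eight of ten, stay between 9.3 kcal/mol and 12.3 kcal/mol. As an estimate for a member left out, the median of the others has a mean absolute error of 1.3 kcal/mol; for 88% of the members it lies within two kcal/mol. For this reaction the estimate, the median of the other members, is 10.9 kcal/mol. Computed for this reaction itself, the barrier is 12.1 kcal/mol. Among the card's barriers this one lies inside the span that holds eight of ten. The estimate stands 1.2 kcal/mol too low, which is about as large as the 1.3 kcal/mol that the card errs by on the mean. The two breaking bonds go by length on the card: the shorter of each reaction with the shorter ones, the longer with the longer; at the saddle point, the card has the shorter breaking bond (N6-C1 here) between 1.77 Å and 1.82 Å in eight of ten reactions and estimates 1.80 Å; calculated: 1.82 Å; the card has the longer breaking bond (C2-N3 here) between 1.81 Å and 1.86 Å in eight of ten reactions and estimates 1.83 Å; calculated: 1.87 Å.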